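In `C/[N:6]=[CH:2]/[CH-:4][N+:9]#[C:3]C1CCC1>>C[n:6]1[cH:2][cH:4][n:9][c:3]1C1CCC1`, a methyl group sits on N6 and a cyclobutyl group sits on C3. The step drawn here, read from left to right, is a ring closure of a C-imidoyl nitrile ylide to an imidazole. The reactant is an open chain. Read from the methyl end, N6 is double-bonded to C2, C2 is single-bonded to C4, C4 is single-bonded to N9, and N9 is triple-bonded to C3. C2 and C4 each carry one hydrogen. C4 bears a formal negative charge and N9 a formal positive charge, so the chain is neutral overall. The product, `C[n:6]1[cH:2][cH:4][n:9][c:3]1C1CCC1`, is a ring of five atoms with two nitrogens, and it has no formal charges. One new bond appears: C3-N6, which joins the two substituted ends of the chain and closes the ring. No link between two atoms is lost. In the imidazole written with localised double bonds, C2-N6 drops to a single bond and C4-C2 rises to a double bond. C3-N9, triple in the reactant, is double in the product. N6 is bonded in the product to three carbons: the methyl carbon, C2 and C3. C3 is bonded to N6, N9 and the cyclobutyl group. The energies are electronic, in the gas phase; each reaction energy is taken between the reactant and the product, each at its lowest located minimum; both levels are run on one set of geometries, from B3LYP-D3(BJ)/def2-SVP. The reaction energy of this step is -58.0 kcal/mol at B3LYP-D3(BJ)/def2-SVP, -65.6 kcal/mol at ωB97M-V/def2-TZVP: a shift of -7.6 kcal/mol. In this class, with 77 steps counted, the same change of level shifts the reaction energy by -7.2 kcal/mol in the median, by -8.3 kcal/mol to -6.1 kcal/mol in eight of ten; this step, one of those counted, lies inside that span. For a further step of this class, the reaction energy at ωB97M-V/def2-TZVP is estimated as the one at B3LYP-D3(BJ)/def2-SVP less 7.2 kcal/mol; 1.1 kcal/mol is the margin (how far that span reaches from its median); that margin is on the change of level alone. Applied to this step, the rule turns -58.0 kcal/mol into -65.2 kcal/mol (less 7.2 kcal/mol); at ωB97M-V/def2-TZVP the calculation gives -65.6 kcal/mol, a gap of 0.4 kcal/mol, inside the margin; taken over unchanged, the value at B3LYP-D3(BJ)/def2-SVP would lie 7.6 kcal/mol from the one at ωB97M-V/def2-TZVP.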